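`CC(C)(C)[C:2]([S:3][CH2:5][CH:8]=[CH2:6])=[CH2:1]>>CC(C)(C)[C:2](=[S:3])[CH2:1][CH2:6][CH:8]=[CH2:5]`

`Clc1ccc([C:2]([S:3][CH2:5][CH:8]=[CH2:6])=[CH2:1])cc1>>Clc1ccc([C:2](=[S:3])[CH2:1][CH2:6][CH:8]=[CH2:5])cc1`

One class holds both reactions shown: taken from left to right as drawn, either one is a Claisen-type [3,3]-sigmatropic rearrangement of an allyl vinyl or allyl aryl ether, sulfide or amine.

One group is exchanged between the two structures: the tert-butyl member bears a tert-butyl group on C2, and the 4-chlorophenyl member bears a 4-chlorophenyl group on that same atom. On the left-hand side of each reaction stands an allyl vinyl sulfide, in which S3 links a vinyl unit, made up of C2 and C1, to an allyl unit, made up of C5, C8 and C6. On the right-hand side stands a thioketone: C2 carries S3 as its thiocarbonyl sulfur and a butenyl chain that runs through C1, C6 and C8 to the terminal methylene carbon C5. In both reactions the right-hand side has a new carbon-carbon bond, C1-C6, and the bond S3-C5 is gone. C2-S3 rises to a double bond, and C1-C2 drops to a single bond. C5-C8 rises to a double bond, and C8-C6 drops to a single bond. On both sides the exchanged group is bonded directly to C2, an atom whose bonds change. In the tert-butyl member, the atom attached to C2 is the quaternary carbon of the group, which carries three methyl groups. In the 4-chlorophenyl member, that atom is a carbon of the benzene ring, and the chlorine stands para to it.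

Reactants and products keep the structures optimised at B3LYP-D3(BJ)/def2-SVP, at whichever level their energy is computed; lower means further towards the negative; at 1.0 kcal/mol or less apart, two reaction energies are too close to call; only the level changes; the reaction energies stay electronic and in the gas phase; right-hand side less left-hand side, taken between the reactant and the product, each at its lowest located minimum: that is either member's reaction energy.

At M06-2X/def2-TZVP the reaction energy of the tert-butyl member is -3.5 kcal/mol and that of the 4-chlorophenyl member -2.0 kcal/mol, so that the tert-butyl member lies 1.5 kcal/mol lower.

Taken at ωB97M-V/def2-TZVP, the reaction energy is -4.3 kcal/mol in the tert-butyl member's case and -2.4 kcal/mol in the 4-chlorophenyl member's; the tert-butyl member's reaction energy is the lower of the two, by 1.9 kcal/mol.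

Run the 4-chlorophenyl member's reaction forwards and the tert-butyl member's backwards, on paper: the energy of that exchange is the 4-chlorophenyl member's reaction energy less the tert-butyl member's.

Putting ωB97M-V/def2-TZVP in place of M06-2X/def2-TZVP shifts the tert-butyl member's reaction energy by -0.8 kcal/mol and the 4-chlorophenyl member's by -0.4 kcal/mol; the difference was +1.5 kcal/mol and becomes +1.9 kcal/mol: a change of 0.4 kcal/mol.

In this class, where 1,459 pairs of 1,490 reactions are counted, signs aside, the median is 2.6 kcal/mol for a reaction energy's shift and 0.3 kcal/mol for a difference's change, and 0.5 kcal/mol bounds the change in eight pairs out of ten; a lower member is named at M06-2X/def2-TZVP in 1,037 pairs; at ωB97M-V/def2-TZVP that member stays lower in 982, gives way in none, and the call is too close in 55; that count includes this pair.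

Looking ahead to the next pair of this class, take the difference as it stands at M06-2X/def2-TZVP and use that value at ωB97M-V/def2-TZVP: eight pairs out of ten stay within 0.5 kcal/mol; in 982 of the 1,037 ranked pairs the lower member stays the same; one reaction energy alone shifts by 2.6 kcal/mol in the median, at least double the 0.3 kcal/mol of a difference; the accuracy of either level is not what these counts test.

This pair's own difference changes by 0.4 kcal/mol between the two settings, within the rule's 0.5 kcal/mol; at M06-2X/def2-TZVP as at ωB97M-V/def2-TZVP, the lower reaction energy belongs to the tert-butyl member.

How often such an estimate holds was counted on some computed cases of the class; for further cases it may hold less often.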